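`C/[N:8]=[CH:1]/[N-:3][N+:4]#[C:9]C(F)(F)F`

C9-N8 is the one bond that has to be made here, and the drawing has no bond that must be broken: `C/[N:8]=[CH:1]/[N-:3][N+:4]#[C:9]C(F)(F)F>>C[n:8]1[cH:1][n:3][n:4][c:9]1C(F)(F)F`. The step drawn here, read from left to right, is a ring closure of an N-imidoyl nitrile imine to a 4H-1,2,4-triazole.

Read the reactant as a chain. The methyl group stands on N8, and N8 is double-bonded to C1. C1 carries one hydrogen and is joined to N3, N3 is joined to N4, and N4 is triple-bonded to C9, which carries the trifluoromethyl group. N3 bears the formal negative charge and N4 the formal positive one. Joining the two ends of that chain gives `C[n:8]1[cH:1][n:3][n:4][c:9]1C(F)(F)F`, a product whose ring has five atoms and which, as drawn, carries no formal charges. In that ring N8 and C9 are neighbours, so the methyl and trifluoromethyl groups stand on adjacent ring atoms. N3 and N4 end up as the two neighbouring ring nitrogens, and C1 keeps its hydrogen.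

A synthetic chemist looks at the rest of the chain too. C1-N8 drops to a single bond, and N3-C1 gains double-bond character. C9-N4 is drawn triple in the reactant and is a ring bond in the product.

In what comes, unless something else is named, an energy here is an electronic energy at B3LYP-D3(BJ)/def2-SVP in the gas phase, and a barrier is counted from the minimum at the reactant end of the path. Also, the bond orders are of Wiberg's kind, in the IAO basis.

How high is the barrier to closing this ring? The calculation gives a barrier of 6.7 kcal/mol in electronic energy above the minimum at the reactant end of the path at B3LYP-D3(BJ)/def2-SVP in the gas phase. Beside it stands a barrier of 5.0 kcal/mol in electronic energy above the minimum at the reactant end of the path at ωB97M-V/def2-TZVP//B3LYP-D3(BJ)/def2-SVP in the gas phase.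

Where does the transition state lie? The transition state comes at 16% of the stretch of the path in which the bonds change.

How far has the bond change come there? Judged by how far the bond change has come at the transition state, 12% (under 40% early, over 60% late), the transition state is early; the per cent of the stretch says where it lies on the way, which is another measure.

Along the path the bonds change in one stage.

Now look at the gap between C9 and N8: at 25% of the stretch of the path in which the bonds change the electronic energy at B3LYP-D3(BJ)/def2-SVP in the gas phase is 6.3 kcal/mol above the minimum at the reactant end of the path, with C9-N8 at 2.37 Å (bond order 0.27).

At what point of the stretch is C9-N8 half changed? C9-N8 is half changed at 56% of the stretch of the path in which the bonds change.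

Look at C9-N8 once again: at 97% of the stretch of the path in which the bonds change the electronic energy at B3LYP-D3(BJ)/def2-SVP in the gas phase is 37.8 kcal/mol below the minimum at the reactant end of the path, with C9-N8 at 1.47 Å (bond order 1.13). At 97% of that stretch the path is not yet at its end: the energy there lies 23.0 kcal/mol above the minimum at the product end of the path. The step as a whole has a reaction energy in electronic energy between the minima at the two ends of the path at B3LYP-D3(BJ)/def2-SVP in the gas phase that comes to -60.8 kcal/mol. With the geometries unchanged, a better level, ωB97M-V/def2-TZVP, gives this step a reaction energy of -69.3 kcal/mol.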